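Question: for the rearrangement `[H]/N=[C:1](\C)[O:7]/[CH:9]=[CH:6]/O>>[H]/N=[C:1](\C)[CH:6](O)[CH:9]=[O:7]`, what do the drawn structures lead one to forecast for the saddle point and the barrier, and what does the calculation give?

The forecaster thought at once of a shift of a carbon atom from oxygen to carbon across the enol double bond. The drawn structures show what has to change. In the reactant `[H]/N=[C:1](\C)[O:7]/[CH:9]=[CH:6]/O`, C1 carries an imino nitrogen and a methyl group and is bonded to the ether oxygen O7. O7 is bonded to C9, and C9 is doubly bonded to C6, which bears a hydroxyl group. In the product `[H]/N=[C:1](\C)[CH:6](O)[CH:9]=[O:7]`, C1 is bonded to C6, and C9 and O7 make up an aldehyde group. C1-O7 breaks. C6-C1 forms. C6-C9 drops to a single bond. C9-O7 rises to a double bond. The reacting atoms C1, O7, C9 and C6 form a ring of four atoms at the transition state.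

The forecaster reasoned that a ring of four atoms would deny this shift a comfortable cyclic geometry. It reasoned that orbital symmetry would also count against such a shift, so the barrier should be high. The forecaster argued that the substituents would soften this by giving the transition state dipolar character. It pictured C1 as cation-like once its bond to oxygen lengthened, with support expected from the nitrogen lone pair. The forecaster pictured O7, C9 and C6 as an enolate-like fragment, to which the hydroxyl group would add some delocalisation. The forecaster thought that this ion-pair character would bring the barrier down, but it reasoned that separating charge without a surrounding medium would remain costly. For the geometry, the forecaster reasoned that breaking and making would both be advanced and neither complete. A central transition state with both changing bonds stretched was therefore expected.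

Now the calculation, geometry before energy. The saddle point shows lengths of 2.02 Å for C1-O7 and 2.32 Å for C6-C1 at the transition state. For what follows, by bond order is meant the Wiberg bond order in the IAO basis, by charge the IAO charge, at B3LYP-D3(BJ)/def2-SVP on the data set's geometries. The two bonds of the ring that break or form as drawn appear as C1-O7 with a bond order of 0.34 at the transition state and C6-C1 with a bond order of 0.26. The other two ring bonds appear as C6-C9 with a bond order of 1.38 and C9-O7 with a bond order of 1.43. On how far each has come: C1-O7 has made 69% of its change in bond order, and C6-C1 has made 26% of its change in bond order. At the transition state, C1-O7 is further along than C6-C1. On the two as a pair: the two forming and breaking bonds have made 47% of their change in bond order on average at the transition state. On the distribution of charge, the calculation gives a charge of 0.31 e on C1, a charge of -0.11 e on C6 and a charge of -0.46 e on O7.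

The remaining question is how high the saddle point stands. On the convention: energies are given in electronic energy at B3LYP-D3/TZVP in the gas phase, unless something else is named, and a barrier is counted from the reactant as the data set optimised it on its own. The energies are the RGD1 data set's own, at B3LYP-D3/TZVP; the set assigned the saddle point to this reaction with a trained classifier and reports no path followed from it at a DFT level; bond orders and charges are ours, at B3LYP-D3(BJ)/def2-SVP on the data set's geometries. The data set lists this step in the opposite direction: the side told here as the reactant is the one that it lists as the product, and the barrier told here is counted from the data set's own energies of the saddle point and of that side. For the shift of C1 from O7 to C6 the calculation gives a barrier of 59.1 kcal/mol in electronic energy at B3LYP-D3/TZVP in the gas phase (above the reactant as the data set optimised it on its own). Between the two sides it gives a reaction energy of -10.3 kcal/mol in electronic energy at B3LYP-D3/TZVP in the gas phase (between the molecules of the two sides, each as the data set optimised it on its own). For the back reaction it gives a 69.4 kcal/mol reverse barrier in electronic energy at B3LYP-D3/TZVP in the gas phase (above the product as the data set optimised it on its own).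

The verdicts come item by item. On the breaking bond: the blind forecast of 2.05 Å for C1-O7 at the transition state was 0.03 Å too long, which counts as a hit. On the forming bond: the forecast of 2.20 Å for C6-C1 was 0.12 Å too short, which counts as a hit. On the position of the transition state: the blind forecast that the transition state would be central holds: this is a central transition state. On the barrier: the blind forecast of 38.0 kcal/mol for the barrier in electronic energy at B3LYP-D3/TZVP in the gas phase (above the reactant as the data set optimised it on its own) was 21.1 kcal/mol too low.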